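`O=[S:7]1(=O)[CH2:3][C:1](c2ccco2)=[CH:2][C@H:9]1c1ccccc1>>O=[S:7]=O.c1ccc(/[CH:9]=[CH:2]/[C:1](c2ccco2)=[CH2:3])cc1`

`O=[S:7]1(=O)[CH2:3][C:1](C(F)F)=[CH:2][C@@H:9]1c1ccccc1>>O=[S:7]=O.FC(F)[C:1](=[CH2:3])/[CH:2]=[CH:9]/c1ccccc1`

The two reactions shown share their class: either one, taken from left to right as drawn, is a cheletropic loss of sulfur dioxide from a 3-sulfolene to a diene.

Both the 2-furyl member and the difluoromethyl member have a single molecule on the left-hand side: a five-membered ring of one sulfur atom and four carbon atoms, with two oxygen atoms on the sulfur atom and a phenyl group on a ring carbon. Around that ring, S7 is bonded to the methylene carbon C3, C3 to C1, C1 by a double bond to C2, C2 to C9, and C9, which bears the phenyl group, back to S7. Each right-hand side holds two molecules: sulfur dioxide, made up of S7 and its two oxygen atoms, and an open-chain diene with the carbon chain C3, C1, C2, C9. The bonds C3-S7 and C9-S7 are gone, so S7 is bonded to no carbon atom. C3-C1 and C2-C9 each rise to a double bond, and C1-C2 drops to a single bond. The one group changed from one member to the other stands on C1: a 2-furyl group in the 2-furyl member, a difluoromethyl group in the difluoromethyl member. On the left-hand side this group sits on C1, an atom whose bonds to C3 and C2 change, and C1 is next to C3, one end of a breaking bond. On the right-hand side it sits on C1 as an inner carbon of the diene, between the methylene end C3 and C2.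

Lower means further towards the negative; at 1.0 kcal/mol or less apart, two reaction energies are too close to call; gas phase and electronic energy are common to the four reaction energies; the same structures, those optimised at B3LYP-D3(BJ)/def2-SVP, are used at both levels; for both members the reaction energy is taken between the separate, relaxed molecules of the two sides, right-hand side less left-hand side.

At M06-2X/def2-TZVP the reaction energy of the 2-furyl member is 16.3 kcal/mol and that of the difluoromethyl member 12.8 kcal/mol; the two differ by 3.5 kcal/mol, with the difluoromethyl member the lower.

For the reaction energy at ωB97M-V/def2-TZVP the calculation returns 17.7 kcal/mol for the 2-furyl member and 14.4 kcal/mol for the difluoromethyl member: the difluoromethyl member is lower in reaction energy by 3.3 kcal/mol.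

The difference, the difluoromethyl member's reaction energy less the 2-furyl member's, is what a formal exchange would cost or give: the difluoromethyl member's reaction forwards together with the 2-furyl member's backwards.

The shifts from M06-2X/def2-TZVP to ωB97M-V/def2-TZVP are +1.4 kcal/mol (the 2-furyl member) and +1.6 kcal/mol (the difluoromethyl member); that takes the difference from -3.5 kcal/mol to -3.3 kcal/mol: a change of 0.2 kcal/mol.

The count for this class covers 438 pairs built from 294 reactions: 0.2 kcal/mol is the median size of a difference's change, 0.9 kcal/mol that of a reaction energy's shift; in eight pairs out of ten the change is 0.5 kcal/mol or less; ranking is possible at M06-2X/def2-TZVP for 333 pairs: at ωB97M-V/def2-TZVP the ranking comes out the same in 314, opposite in none, too close to call in 19; this pair was itself counted for the class.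

Looking ahead to the next pair of this class, the difference at M06-2X/def2-TZVP serves as the estimate at ωB97M-V/def2-TZVP, to within 0.5 kcal/mol eight times out of ten; in 314 of the 333 ranked pairs the lower member stays the same; single reaction energies are shifted at least twice as much, 0.9 kcal/mol against 0.2 kcal/mol in the median; the counts compare one setting with the other and give no verdict on either level.

For this pair the rule is off by 0.2 kcal/mol, a miss within the 0.5 kcal/mol that covers eight pairs in ten; and the difluoromethyl member keeps the lower reaction energy from M06-2X/def2-TZVP to ωB97M-V/def2-TZVP.

How often such an estimate holds was counted on some computed cases of the class; for further cases it may hold less often.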